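In `c1cc(/[CH:4]=[CH:2]/[CH2:6][O:7][C:9]#[N:8])ccn1>>c1cc([C@H:4]([N:8]=[C:9]=[O:7])[CH:2]=[CH2:6])ccn1`, the bond to be made is N8-C4 and the bond to be broken is O7-C6. As drawn, from left to right, this step is a [3,3]-sigmatropic rearrangement of an allylic cyanate or thiocyanate to an isocyanate or isothiocyanate. The reactant, `[N:8]#[C:9][O:7][CH2:6]/[CH:2]=[CH:4]/c1ccncc1`, is a pyridine ring that carries an open chain on the ring carbon para to the ring nitrogen. That ring carbon is bonded to C4, and C4 is joined by a trans double bond to C2; each of these two alkene carbons bears one hydrogen. C2 is bonded to C6, a methylene carbon, and C6 is bonded to O7. O7 links the chain to C9, the carbon of the cyanate group, and C9 is triply bonded to N8. The two ends of this chain, C4 and N8, are unconnected in the reactant, and they are the atoms that the new bond joins. The step forms one bond and breaks one bond, and four other bonds change their order. C9-O7 rises to a double bond, and C6-C2 rises to a double bond. C2-C4 drops to a single bond. N8-C9, drawn as a triple bond in the reactant, is drawn as a double bond in the product. At the saddle point the reacting atoms N8, C9, O7, C6, C2 and C4 form a ring of six atoms. The pyridine ring contains none of these atoms and is drawn alike on both sides. In the product, `[CH2:6]=[CH:2][C@@H:4]([N:8]=[C:9]=[O:7])c1ccncc1`, C4 is a stereocentre that bears one hydrogen, the pyridine ring, C2 and N8 of the isocyanate group, and C6 is a terminal methylene end that carries no oxygen. Barriers from the reactant at its lowest located minimum, in electronic energy, in the gas phase, on geometries optimised at B3LYP-D3(BJ)/def2-SVP. At M06-2X/def2-TZVP this step's barrier is 21.8 kcal/mol, at ωB97M-V/def2-TZVP 19.0 kcal/mol: a move by -2.8 kcal/mol. That move has a median of -2.2 kcal/mol in its class (165 steps computed alike) and runs from -2.8 kcal/mol to -1.1 kcal/mol in eight of ten: this step lies at the lower edge of that span. A next step of this class computed alike: its barrier at M06-2X/def2-TZVP plus the class's median, give or take 1.1 kcal/mol, is what to expect at ωB97M-V/def2-TZVP: it held in eight of ten or more of these steps. For this step the sum is 19.6 kcal/mol and the barrier at ωB97M-V/def2-TZVP 19.0 kcal/mol: 0.6 kcal/mol apart, within the allowance; with nothing added the two barriers lie 2.8 kcal/mol apart; this step is one of the 165 steps counted.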